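`C[B:9](C)[CH2:5][C:4](C1CCCC1)=[O:6]`

B9-O6 has to be made and B9-C5 has to be broken in `C[B:9](C)[CH2:5][C:4](C1CCCC1)=[O:6]>>C[B:9](C)[O:6][C:4](C1CCCC1)=[CH2:5]`. As drawn, from left to right, this step is a 1,3-shift of boron from carbon to oxygen in an alpha-boryl ketone.

Look at the starting material as drawn. It is a ketone: the carbonyl carbon C4 is doubly bonded to O6 and singly bonded to two carbons, the methylene carbon C5 and one carbon of a cyclopentyl ring. Besides C4, C5 carries two hydrogens and the boron atom B9. B9 has three bonds: one to C5 and one to each of two methyl groups. O6 is terminal, and its one partner is C4. Read along the chain, the reacting atoms run B9, C5, C4, O6, with B9 and O6 at the two ends and unbonded in the drawing. There is one neutral molecule on each side of the arrow, and the drawing has formal charges on neither side.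

Four bonds change, all among these four atoms. B9-O6 is the new bond, and it joins the two ends of that chain. B9-C5 breaks, which takes boron off carbon. C5-C4 rises to a double bond, and C4-O6 drops to a single bond. The two methyl groups stay on B9, the two hydrogens stay on C5, and the cyclopentyl ring stays on C4 with its five carbons untouched. C4 has three neighbours on both sides of the arrow: C5, O6 and the ring carbon. B9 also has three neighbours on both sides, with O6 in the place of C5. The product `[CH2:5]=[C:4]([O:6][B:9](C)C)C1CCCC1` is a boron enolate, with a terminal methylene at C5 and O6 now bridging C4 and B9.

In this class one molecule passes through the saddle point; level, geometries and harmonic frequencies: B3LYP-D3(BJ)/def2-SVP, gas phase; both barriers count from the reactant at its lowest located minimum. The energy that vibrations keep at absolute zero, the zero-point energy, differs between starting point and saddle point: that difference is added. The barrier goes from 11.8 kcal/mol in electronic energy to 11.4 kcal/mol with zero-point energy: by -0.4 kcal/mol. 59 reactions counted for the class: a median correction of -0.8 kcal/mol, four in five between -2.0 kcal/mol and -0.1 kcal/mol. For a further reaction of the class: its electronic barrier less 0.8 kcal/mol, margin 1.2 kcal/mol: enough in at least four of five counted reactions. What the median correction gives here, 11.0 kcal/mol, misses the computed 11.4 kcal/mol by 0.4 kcal/mol: inside the margin.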